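`CC(O)[N+:8](C)([O-:7])[CH3:3]`

Notes to self, bonds in play: C3-O7 to form, C3-N8 to break, in this reaction as drawn: `CC(O)[N+:8](C)([O-:7])[CH3:3]>>CC(O)[N:8](C)[O:7][CH3:3]`. In this step a carbon-oxygen bond forms and a carbon-nitrogen bond breaks; the steps of its class, steps that start from one molecule, taken from a public data set and computed anew, all share this pattern of bonds between the same elements. Membership goes by the changing bonds and by which of them share an atom, not by what else the molecule bears; the largest member has 10 non-hydrogen atoms.

The reactant is an amine oxide, one neutral molecule overall with two formal charges on neighbouring atoms: plus on N8, minus on O7. N8 carries four groups. O7 is one of them, and it has no other bond. C3 is another, a methyl carbon with three hydrogens and N8 as its sole neighbour other than hydrogen. The third group is a second methyl, unlabelled. The fourth is a carbon bearing a hydroxyl group, a methyl group and one hydrogen. C3 and O7 stand two bonds apart in the reactant, with N8 between them. Both sides of the arrow show one molecule, and all three reacting atoms belong to it. The product is a methoxyamine: the new C3-O7 bond makes O7 the oxygen of a methoxy group on N8. O7 now bears C3 and N8 and no formal charge, N8 bears three groups and no formal charge, and C3 has O7 as its sole neighbour other than hydrogen.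

B3LYP-D3(BJ)/def2-SVP for energies, geometries and harmonic frequencies alike, an ideal gas at 298.15 K and 1 atm; in this class one molecule passes through the saddle point, and barriers count from the minimum at the reactant end of the path. The Gibbs free energy of activation is the electronic barrier plus the changes in zero-point energy and thermal enthalpy, plus the entropy term, which is minus the temperature times the change in entropy. This step's barrier goes from 62.3 kcal/mol in electronic energy to 59.8 kcal/mol in free energy: by -2.5 kcal/mol. One molecule keeps its translation and nearly all its rotation: the entropy term alone comes to -0.8 kcal/mol. The class is counted over 137 steps: their median correction is -2.3 kcal/mol, and four in five of them fall between -3.4 kcal/mol and -0.6 kcal/mol; the step told here lies inside that range. Taking 2.3 kcal/mol off the electronic barrier of each of these steps gave the one in free energy to within 1.7 kcal/mol in at least four cases in five: the margin to keep. For this step the median correction gives 60.0 kcal/mol, the computed barrier 59.8 kcal/mol: a gap of 0.2 kcal/mol, inside the margin.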